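`Fc1ccccc1[C@@H:4]([F:6])[CH2:7][SiH3:5]>>Fc1ccccc1[CH:4]=[CH2:7].[F:6][SiH3:5]`

`c1cc([C@@H:4]([F:6])[CH2:7][SiH3:5])ccn1>>[F:6][SiH3:5].c1cc([CH:4]=[CH2:7])ccn1`

As drawn, from left to right, either reaction is a four-centre beta-elimination of a 2-substituted ethylsilane.

A single group differs between the two structures: the ring on C4. The 2-fluorophenyl member has a benzene ring there, with a fluorine on the ring carbon next to the one attached to C4. The 4-pyridyl member has a pyridine ring, joined to C4 through the carbon across the ring from the nitrogen. Each ring has six atoms. In both molecules the rest of the skeleton is a two-carbon chain: C4 bears F6, one hydrogen and the ring, and C7 is a methylene carbon that bears Si5, a silyl group with three hydrogens. In both reactions the new bond is Si5-F6. Si5-C7 breaks, C4-F6 breaks, and C7-C4 rises to a double bond. The changed group sits directly on C4, an atom that gives up a bond and ends in the double bond. The ring fluorine of the 2-fluorophenyl member and the ring nitrogen of the 4-pyridyl member lie on the ring, and no bond to either changes. The products are fluorosilane, made of Si5, its three hydrogens and F6, and a ring carrying a vinyl group: a fluorinated styrene from the 2-fluorophenyl member, vinylpyridine from the 4-pyridyl member.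

Two barriers that lie 1.0 kcal/mol or less apart count as too close to call; for either member a barrier is the height above the reactant at its lowest located minimum; no structure is optimised anew in the solvent model: the geometries are the gas-phase ones; the barriers are given in electronic energy, all of them at B3LYP-D3(BJ)/def2-SVP.

The barriers in the gas phase are 32.4 kcal/mol for the 2-fluorophenyl member and 33.5 kcal/mol for the 4-pyridyl member; the 2-fluorophenyl member's is the lower by 1.1 kcal/mol.

In a conductor-like polarizable continuum model of toluene the calculation gives 30.4 kcal/mol for the 2-fluorophenyl member and 32.0 kcal/mol for the 4-pyridyl member, a gap of 1.6 kcal/mol with the 2-fluorophenyl member as the lower.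

Set against the gas phase, the conductor-like model of toluene moves the 2-fluorophenyl member's barrier by -2.0 kcal/mol and the 4-pyridyl member's by -1.5 kcal/mol; the 4-pyridyl member's barrier less the 2-fluorophenyl member's makes a gap of +1.1 kcal/mol before the change and of +1.6 kcal/mol after, a move of 0.5 kcal/mol.

With 176 pairs of 134 reactions of this class counted, a single barrier moves by a median of 1.5 kcal/mol, the gap of a pair by a median of 0.5 kcal/mol, signs left aside; eight of ten gaps stay within 1.1 kcal/mol; of the 144 pairs whose gap is called in the gas phase, the order in the conductor-like model of toluene is the same in 134, the reverse in none and too close to call in 10; this pair is one of those counted.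

Turning to a further pair of the class, the gap in the conductor-like model of toluene is usually found within 1.1 kcal/mol of the gap in the gas phase; against a gap's 0.5 kcal/mol, a barrier's own median move is 1.5 kcal/mol: twice as much or more; these numbers leave aside how near the continuum model comes to the truth.

Here the gap moves by 0.5 kcal/mol, which is within the allowance of 1.1 kcal/mol; the order of the two holds, with the 2-fluorophenyl member the lower in the gas phase as in the conductor-like model of toluene.

How often such an estimate holds was counted on some computed cases of the class; for further cases it may hold less often.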